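Look at the two partners as drawn, and begin with the five-membered ring `CO[c:1]1o[cH:5][cH:7][cH:6]1`. C1 carries the methoxy group and stands next to the ring oxygen. C5 stands on the other side of that oxygen and carries a hydrogen. C6 and C7 link those two carbons along the rest of the ring, C6 on C1 and C7 on C5. Now the second molecule, `CC/[CH:2]=[N:9]/C`. C2 carries the ethyl group, N9 carries a methyl group, and a double bond joins them.

What can these two do? This is a diene, with C1 and C5 as its ends, meeting a dienophile, with C2 and N9 as its ends, and you can pair those ends in two ways. One pairing is the meta one: `CO[c:1]1o[cH:5][cH:7][cH:6]1.CC/[CH:2]=[N:9]/C>>CC[C@@H:2]1[C@H:5]2O[C@:1](OC)([CH:6]=[CH:7]2)[N:9]1C`. Here C5-C2 forms and C1-N9 forms, and the nitrogen ends up on the carbon with the methoxy group. The other pairing is the ortho one: `CO[c:1]1o[cH:5][cH:7][cH:6]1.CC/[CH:2]=[N:9]/C>>CC[C@@H:2]1[C@:1]2(OC)O[C@@H:5]([CH:7]=[CH:6]2)[N:9]1C`. Here C1-C2 forms and C5-N9 forms, and the methoxy carbon ends up joined to the carbon with the ethyl group. What else changes in the drawing? C2-N9 drops to a single bond. C5-C7 and C6-C1 each drop to a single bond as well, and C7-C6 rises to a double bond.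

Each pairing comes in two forms, endo and exo, named with the ethyl group as the reference. You now have four paths from one pair of molecules: endo meta, exo meta, exo ortho and endo ortho. Three questions are open. How long are the new bonds at each transition state? Which path has the lowest barrier? How do the reaction energies of the four compare?

Start with what the four have in common. At each transition state the reacting atoms form a ring of six atoms. Where does that point lie along the path? The transition state is central in all four paths.

What differs between the paths? For how far each new bond has come, you need a yardstick: by bond order is meant the Wiberg bond order in the IAO basis, at B3LYP-D3(BJ)/def2-SVP. Take the meta pairing: the calculation finds C5-C2 at 1.89 Å and C1-N9 at 2.23 Å at the transition state of the endo meta path, and on average the two forming bonds stand at 47% of their change in bond order. The exo form has C5-C2 at 1.99 Å and C1-N9 at 2.11 Å at the transition state of the exo meta path, and on average the two forming bonds stand at 45% of their change in bond order. Cross to the ortho pairing: the optimised structure has C1-C2 at 2.09 Å and C5-N9 at 1.96 Å at the transition state of the exo ortho path, and on average the two forming bonds stand at 49% of their change in bond order. The endo form there has C1-C2 at 2.02 Å and C5-N9 at 2.07 Å at the transition state of the endo ortho path, and on average the two forming bonds stand at 48% of their change in bond order.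

Now to the barriers, and a word on how they are counted: unless something else is named, an energy here is an electronic energy at ωB97M-V/def2-TZVP on geometries from B3LYP-D3(BJ)/def2-SVP in the gas phase and a barrier is counted from the separated molecules. How high is each barrier? In rising order of the barrier in electronic energy above the separated molecules at ωB97M-V/def2-TZVP//B3LYP-D3(BJ)/def2-SVP in the gas phase: the exo meta path, 21.8 kcal/mol; the endo meta path, 27.2 kcal/mol; the exo ortho path, 30.5 kcal/mol, and the endo ortho path, 31.1 kcal/mol, about the same. What separates endo from exo on the meta side? The exo meta path is favoured over the endo meta path, of the paths computed. For the size of that gap, the barrier in electronic energy above the separated molecules at ωB97M-V/def2-TZVP//B3LYP-D3(BJ)/def2-SVP in the gas phase of the endo meta path lies 5.4 kcal/mol above that of the exo meta path.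

Back to the transition states: how evenly do the two new bonds form on each path? Here you have it, in rising order of the synchronicity at the transition state: the endo meta path, 0.71; the exo meta path, 0.81; the endo ortho path, 0.92; the exo ortho path, 0.98. Which of the two new bonds has come further? C5-C2 is further along than C1-N9 at the transition state of the endo meta path, and C5-N9 and C1-C2 are about equally far along at the transition state of the exo ortho path.

Now the reaction energies. Take the meta pairing: the calculation has a reaction energy on the endo meta path of -6.7 kcal/mol in electronic energy between the separate, relaxed molecules of the two sides at ωB97M-V/def2-TZVP//B3LYP-D3(BJ)/def2-SVP in the gas phase. Its second form shows a reaction energy on the exo meta path of -10.2 kcal/mol in electronic energy between the separate, relaxed molecules of the two sides at ωB97M-V/def2-TZVP//B3LYP-D3(BJ)/def2-SVP in the gas phase. The ortho pairing comes next, with a reaction energy on the exo ortho path of -5.4 kcal/mol in electronic energy between the separate, relaxed molecules of the two sides at ωB97M-V/def2-TZVP//B3LYP-D3(BJ)/def2-SVP in the gas phase. The fourth path has a reaction energy on the endo ortho path of -5.7 kcal/mol in electronic energy between the separate, relaxed molecules of the two sides at ωB97M-V/def2-TZVP//B3LYP-D3(BJ)/def2-SVP in the gas phase. Does the reaction energy go along with the barrier here? Among the four paths, in every pair that differs in both, the lower barrier in electronic energy above the separated molecules at ωB97M-V/def2-TZVP//B3LYP-D3(BJ)/def2-SVP in the gas phase goes with the lower reaction energy between the separate, relaxed molecules of the two sides; in one further pair the barrier differs though the reaction energy does not.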